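Which groups sit on the reacting atoms of `COC(OC)[C:7]#[N+:2][N-:8][CH:3]=[CH2:4]>>COC(OC)[C:7]1=[N:2][N:8]=[CH:3][CH2:4]1`?

The step drawn here, read from left to right, is a 1,5-electrocyclisation of an N-vinyl nitrile imine.

What stands at the carbon end of the chain? C7 carries a dimethoxymethyl group: one carbon bearing one hydrogen and two methoxy groups. That group is the sole substituent other than hydrogen on the reacting chain. Its carbon is no part of the chain, and none of its bonds changes. C7 has no hydrogen of its own, and a triple bond joins it to N2.

What do the two nitrogens bear? N2 carries the formal positive charge and N8 the formal negative charge. Neither nitrogen bears a hydrogen or any group outside the chain. A single bond is drawn between them.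

What stands at the other end? N8 carries the vinyl group. C3 is the inner carbon of that group, with one hydrogen, and C4 is its methylene end, with two hydrogens. A single bond joins N8 to C3, and a double bond joins C3 to C4. The atoms C7, N2, N8, C3 and C4 make up an open chain, with C7 and C4 at its two ends.

Which bonds change? One bond forms: C7-C4, between the two ends of the chain. C7-N2 drops to a double bond. C3-C4 drops to a single bond. N8-C3 rises to a double bond. No bond breaks as drawn, and every hydrogen stays on the atom that bears it in the reactant.

What is new in the product? It holds a five-membered ring, drawn free of formal charges. In that ring C4, with its two hydrogens, is bonded to C3 and C7, and C7 bears the dimethoxymethyl group.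

Both barriers count from the reactant at its lowest located minimum, at B3LYP-D3(BJ)/def2-SVP, with geometries and harmonic frequencies of that level, as an ideal gas at 298.15 K and 1 atm; in this class one molecule passes through the saddle point. From electronic to Gibbs free energy a barrier adds three changes: zero-point energy, thermal enthalpy, and entropy times minus the temperature. In electronic energy 16.5 kcal/mol, in free energy 17.3 kcal/mol: this reaction's correction comes to +0.8 kcal/mol. By itself the entropy term is +2.2 kcal/mol: on one molecule's way to the saddle point, translation and nearly all rotation stay as they were. 99 reactions counted for the class: a median correction of +0.7 kcal/mol, four in five between -0.1 kcal/mol and +1.2 kcal/mol; here it lies inside that range. A margin of 0.8 kcal/mol around the electronic barrier plus 0.7 kcal/mol took in at least four in five of these reactions: keep it for a further reaction. For this reaction the sum is 17.2 kcal/mol, the computed barrier 17.3 kcal/mol: a gap of 0.1 kcal/mol, inside the margin.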